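The trifluoromethyl member: `[cH:8]1[cH:9][n:10][n:1][cH:3][n:6]1.O=[N+]([O-])/[CH:2]=[CH:4]/C(F)(F)F>>O=[N+]([O-])[C@H:2]1[C@H:9]2[CH:8]=[N:6][C@H:3]([N:1]=[N:10]2)[C@@H:4]1C(F)(F)F`. The ethyl member: `[cH:8]1[cH:9][n:10][n:1][cH:3][n:6]1.CC/[CH:4]=[CH:2]/[N+](=O)[O-]>>CC[C@@H:4]1[C@@H:3]2[N:1]=[N:10][C@@H:9]([CH:8]=[N:6]2)[C@H:2]1[N+](=O)[O-]`. Taken from left to right as drawn, each of the two reactions is a Diels-Alder reaction of an azine with an alkene or allene.

Both reactions share the same triazine, a six-membered ring of three carbons and three nitrogens. Its ring atoms run C8, C9, N10, N1, C3, N6 and back to C8. On the left-hand side of each reaction stand two separate molecules: this triazine and an alkene with the double bond C2-C4, which carries a nitro group on C2. On the right-hand side stands one bicyclic molecule, with C9 and C3 as bridgeheads and three bridges between them: N10 and N1, C8 and N6, C2 and C4. Two bonds are new on the right-hand side: C9-C2 forms and C3-C4 forms. C2-C4 drops to a single bond. Within the former ring, N10-N1 rises to a double bond and C8-N6 rises to a double bond, while C9-N10, N1-C3, C8-C9 and C3-N6 each drop to a single bond. No atoms bonded on the left-hand side are parted on the right-hand side. The one group that differs stands on C4: a trifluoromethyl group in the trifluoromethyl member, an ethyl group in the ethyl member. On the left-hand side this group sits on C4 as an end of the alkene; on the right-hand side it sits on C4 as a ring carbon bonded to C2 and C3. On both sides of both reactions, it stands directly on an atom whose bonds change.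

Which member has the lower, that is the more negative, reaction energy is said only for differences above 1.0 kcal/mol; gas phase and electronic energy are common to the four reaction energies; one definition serves both members: right-hand side less left-hand side, taken between the separate, relaxed molecules of the two sides; structures are not part of the comparison: reactants and products are those optimised at B3LYP-D3(BJ)/def2-SVP for both levels. The reaction energies at M06-2X/def2-TZVP are -18.1 kcal/mol (the trifluoromethyl member) and -14.3 kcal/mol (the ethyl member); the trifluoromethyl member's reaction energy is the lower of the two, by 3.8 kcal/mol. At ωB97M-V/def2-TZVP the reaction energy of the trifluoromethyl member is -21.1 kcal/mol and that of the ethyl member -17.5 kcal/mol; the two differ by 3.6 kcal/mol, with the trifluoromethyl member the lower. On paper, the ethyl member's reaction forwards and the trifluoromethyl member's backwards add up to an exchange, whose energy is the ethyl member's reaction energy less the trifluoromethyl member's. On going from M06-2X/def2-TZVP to ωB97M-V/def2-TZVP the reaction energy of the trifluoromethyl member shifts by -3.0 kcal/mol, the one of the ethyl member by -3.2 kcal/mol; the difference was +3.8 kcal/mol and becomes +3.6 kcal/mol: a change of 0.2 kcal/mol. Within the class (319 counted pairs from 277 reactions), a pair's difference changes by a median of 0.3 kcal/mol, against 2.9 kcal/mol for a reaction energy alone, both as sizes; in eight pairs out of ten the change is 0.7 kcal/mol or less; ranking is possible at M06-2X/def2-TZVP for 234 pairs: at ωB97M-V/def2-TZVP the ranking comes out the same in 206, opposite in none, too close to call in 28; this pair is one of the pairs counted for the class. Given a further pair from this class, take the difference at ωB97M-V/def2-TZVP to be its value at M06-2X/def2-TZVP: within 0.7 kcal/mol of that value eight times out of ten; the ranking is kept in 206 of 234 ranked pairs; single reaction energies are shifted at least twice as much, 2.9 kcal/mol against 0.3 kcal/mol in the median; agreement between the two settings is counted; the accuracy of either level is a separate matter. This pair: a change of 0.2 kcal/mol in the difference, within the 0.7 kcal/mol that covers eight pairs in ten; the ranking is the same both times: the trifluoromethyl member lies lower at M06-2X/def2-TZVP and at ωB97M-V/def2-TZVP.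

How often such an estimate holds was counted on some computed cases of the class; for further cases it may hold less often.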